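`[CH:8]#[N+:5][O-:7].COC(=O)C1=CC(=O)[CH:6]=[CH:3]C1=O`

C3 and C6 are the two ring carbons of the unsubstituted double bond in `COC(=O)C1=CC(=O)[CH:6]=[CH:3]C1=O`. Each carries one hydrogen, and each is bonded to a ketone carbonyl carbon. The ester group stands on the other double bond of that six-membered ring. In `[CH:8]#[N+:5][O-:7]`, C8 carries one hydrogen and N5 stands between C8 and O7.

The step as drawn is `[CH:8]#[N+:5][O-:7].COC(=O)C1=CC(=O)[CH:6]=[CH:3]C1=O>>COC(=O)C1=CC(=O)[C@@H:6]2[O:7][N:5]=[CH:8][C@@H:3]2C1=O`. Two bonds form, C8-C3 and O7-C6. The product holds a new five-membered ring of C3, C8, N5, O7 and C6. The step drawn here, read from left to right, is a 1,3-dipolar cycloaddition of a nitrile oxide to an alkene.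

How high should the barrier be? The forecaster reasoned that the double bond between C3 and C6 was strongly electron poor. It reasoned that the carbonyl beside each carbon and the conjugated ester group would both withdraw electrons. It judged that the orbital gap to the dipole should be small and that the barrier should lie on the low side. It also judged that the small dipole and the unsubstituted carbons would add little cost on approach.

How much energy should the step release? The forecaster reasoned that a carbon-carbon pi bond and the pi system of the dipole would be traded for two new sigma bonds. It expected the loss of the ring double bond to add to the energy released; it also expected the lost conjugation to give some back. It concluded that the net should be clearly downhill.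

How high is the climb in the calculation? The setting, unless another is named: electronic energy, ωB97M-V/def2-TZVP//B3LYP-D3(BJ)/def2-SVP, the gas phase, with a barrier measured from the separated molecules. The calculation gives a barrier of 10.4 kcal/mol in electronic energy above the separated molecules at ωB97M-V/def2-TZVP//B3LYP-D3(BJ)/def2-SVP in the gas phase. The blind forecast of 11.0 kcal/mol for the barrier in electronic energy above the separated molecules at ωB97M-V/def2-TZVP//B3LYP-D3(BJ)/def2-SVP in the gas phase was 0.6 kcal/mol too high, which counts as a hit.

From where is that climb counted? The separated molecules are one zero, and the complex of the two partners at the reactant end of the path is another. Starting from the complex brings a barrier of 16.2 kcal/mol in electronic energy above the complex of the two partners at ωB97M-V/def2-TZVP//B3LYP-D3(BJ)/def2-SVP in the gas phase. How far apart the two zeros lie is a question of its own. Counted from the complex of the two partners the barrier in electronic energy at B3LYP-D3(BJ)/def2-SVP in the gas phase is 8.0 kcal/mol higher than counted from the separated molecules. Keep basis-set superposition in mind: with a double-zeta basis, partners that sit close use each other's basis functions, so the complex and the saddle point both come out a few kcal/mol too low relative to the separated molecules.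

What do other levels make of the same structures? One set of structures, the saddle point and the minima on both sides as optimised at B3LYP-D3(BJ)/def2-SVP, gives a barrier in electronic energy above the separated molecules in the gas phase of 6.0 kcal/mol at B3LYP-D3(BJ)/def2-SVP, 4.4 kcal/mol at B3LYP-D3(BJ)/6-31G(d), 12.4 kcal/mol at ωB97X-D/def2-TZVP and 10.4 kcal/mol at ωB97M-V/def2-TZVP. Set against the level of the geometries, the first shift runs one way: from B3LYP-D3(BJ)/def2-SVP to B3LYP-D3(BJ)/6-31G(d)//B3LYP-D3(BJ)/def2-SVP the barrier, counted from the separated molecules, falls by 1.6 kcal/mol; both barriers are in electronic energy in the gas phase. The second runs the other way: from B3LYP-D3(BJ)/def2-SVP to ωB97X-D/def2-TZVP//B3LYP-D3(BJ)/def2-SVP the barrier, counted from the separated molecules, rises by 6.4 kcal/mol; both barriers are in electronic energy in the gas phase.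

What does a continuum medium do to the climb? The barrier, counted from the separated molecules, moves by 0.5 kcal/mol on the way from the gas phase into the SMD (solvation model based on density) continuum model of acetonitrile, at B3LYP-D3(BJ)/def2-SVP, in electronic energy: the two values count as about the same. The barrier, counted from the separated molecules, moves by 0.6 kcal/mol on the way from the gas phase into a conductor-like polarizable continuum model of toluene, at B3LYP-D3(BJ)/def2-SVP, in electronic energy: the two values count as about the same. The barrier, counted from the separated molecules, moves by 0.8 kcal/mol on the way from the gas phase into the SMD (solvation model based on density) continuum model of toluene, at B3LYP-D3(BJ)/def2-SVP, in electronic energy: the two values count as about the same.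

Where does the step lead? The path ends with a reaction energy that comes to -35.6 kcal/mol in electronic energy between the minima at the two ends of the path at ωB97M-V/def2-TZVP//B3LYP-D3(BJ)/def2-SVP in the gas phase. It also shows a reaction energy that comes to -25.8 kcal/mol in electronic energy between the minima at the two ends of the path at B3LYP-D3(BJ)/def2-SVP in the gas phase. The step has a reaction energy that comes to -41.3 kcal/mol in electronic energy between the separate, relaxed molecules of the two sides at ωB97M-V/def2-TZVP//B3LYP-D3(BJ)/def2-SVP in the gas phase. The blind forecast of -42.0 kcal/mol for the reaction energy in electronic energy between the separate, relaxed molecules of the two sides at ωB97M-V/def2-TZVP//B3LYP-D3(BJ)/def2-SVP in the gas phase was 0.7 kcal/mol too low, which counts as a hit.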